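What can be read off the drawing before any number is asked for? The reactant `C/[C:8](N)=[N:9]\[C:5](N)=[N:4]/O` is an open chain. C8 carries a methyl group and an amino group and is drawn with a double bond to N9. N9 is joined by a single bond to C5, which bears the second amino group and is drawn with a double bond to N4. N4 carries a hydroxyl group. In the product `C[C:8]1(N)[N:4](O)[C:5](N)=[N:9]1` the atoms C8, N4, C5 and N9 make up a ring of four.

Which bonds have to change for that? C8-N4 forms. C8-N9 drops to a single bond. C5-N9 rises to a double bond. C5-N4 drops to a single bond. The methyl group, both amino groups and the hydroxyl group stay where they are drawn.

What would one expect from these structures alone? The forecaster reasoned that the hydroxyl group should draw electron density away from the attacking nitrogen. It reasoned that the two amino groups would make the attacked carbon a poorer target, and it thought that both effects should push the barrier up. The forecaster expected a further cost from turning about the middle single bond of the chain and giving up conjugation. The forecaster mistakenly assumed that the closing ring would add no great penalty, though a ring this small is highly strained, and its guessed barrier rested on this balance. The shift of the double bonds was expected to go hand in hand with the making of the new bond, so one stage without an intermediate was guessed. The transition state was expected to be central.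

What has to be fixed before any energy can be trusted? The convention: energies are given in electronic energy at B3LYP-D3(BJ)/def2-SVP in the gas phase, unless something else is named, and a barrier is counted from the minimum at the reactant end of the path. A word on terms as well: by bond order is meant the Wiberg bond order in the IAO basis.

Where do C8 and N4 stand near the start of the stretch? In the calculation, at 5% of the stretch of the path in which the bonds change the electronic energy at B3LYP-D3(BJ)/def2-SVP in the gas phase is 38.4 kcal/mol above the minimum at the reactant end of the path, with C8-N4 at 2.48 Å (bond order 0.09).

How high is the top of the path? The saddle point stands for a barrier of 44.1 kcal/mol in electronic energy above the minimum at the reactant end of the path at B3LYP-D3(BJ)/def2-SVP in the gas phase. Does a second level on the same geometry tell something else? It yields a barrier of 43.3 kcal/mol in electronic energy above the minimum at the reactant end of the path at ωB97M-V/def2-TZVP//B3LYP-D3(BJ)/def2-SVP in the gas phase. On the height, the blind forecast of 32.0 kcal/mol for the barrier in electronic energy above the minimum at the reactant end of the path at B3LYP-D3(BJ)/def2-SVP in the gas phase was 12.1 kcal/mol too low.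

Where along the stretch does that top lie? The transition state comes at 39% of the stretch of the path in which the bonds change. As to its place, the blind forecast that the transition state would be central does not hold: judged by how far the bond changes have come, the transition state is early.

How far along must one go to find the new bond at its midpoint? By the computed bond orders, C8-N4 is half changed at 51% of the stretch of the path in which the bonds change.

What does the contact between C8 and N4 look like on the product side of the top? There, at 76% of the stretch of the path in which the bonds change the electronic energy at B3LYP-D3(BJ)/def2-SVP in the gas phase is 37.1 kcal/mol above the minimum at the reactant end of the path, with C8-N4 at 1.86 Å (bond order 0.63).

One question is left, that of how many stages the bond changes take. The blind forecast that the path would run in one stage holds: along the path the bonds change in one stage.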